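Note to self, for later: one saddle point, several barriers. Start with the substituents in `Br/[CH:6]=[CH:3]/[CH:7]=[CH2:2].CO/[CH:8]=[CH:4]/C#N>>CO[C@@H:8]1[CH2:2][CH:7]=[CH:3][C@@H:6](Br)[C@H:4]1C#N`: bromine sits on C6, at one end of the four-carbon chain C6, C3, C7, C2, and the other end, C2, is a bare methylene carbon. In the partner, a methoxy group sits on C8 and a cyano group on C4, the two carbons of its double bond.

Two bonds form. C6-C4 joins the carbon with bromine to the carbon with cyano, and C2-C8 joins the methylene end to the carbon with methoxy. C7-C3 rises to a double bond, while C2-C7, C3-C6 and C8-C4 each drops to a single bond. The ring of the product has six atoms, with its one double bond between C7 and C3. The step drawn here, read from left to right, is a Diels-Alder reaction. The reacting atoms at the saddle point form a ring of six atoms, and the saddle point is endo, with the cyano group as reference.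

What number does "the barrier" stand for here? How does it move once the kind of energy changes, and how once the level changes?

The convention comes before any number: unless something else is named, an energy here is an electronic energy at ωB97M-V/def2-TZVP on geometries from B3LYP-D3(BJ)/def2-SVP in the gas phase and a barrier is counted from the separated molecules. The calculation finds a 24.6 kcal/mol barrier at ωB97M-V/def2-TZVP//B3LYP-D3(BJ)/def2-SVP in the gas phase, in electronic energy, above the separated molecules.

Now the walk through the kinds of energy. The first stop is a 25.7 kcal/mol barrier at ωB97M-V/def2-TZVP//B3LYP-D3(BJ)/def2-SVP in the gas phase, in electronic energy with zero-point energy, above the separated molecules. The next stop is a 25.0 kcal/mol barrier at ωB97M-V/def2-TZVP//B3LYP-D3(BJ)/def2-SVP in the gas phase, in enthalpy, above the separated molecules. Then comes a 38.8 kcal/mol barrier at ωB97M-V/def2-TZVP//B3LYP-D3(BJ)/def2-SVP in the gas phase, in free energy (harmonic, 1 atm), above the separated molecules. As a shift on the geometries' own level, going from electronic energy to free energy (harmonic, 1 atm) at B3LYP-D3(BJ)/def2-SVP in the gas phase raises the barrier, counted from the separated molecules, by 14.2 kcal/mol.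

The treatment of low modes after Grimme gives each vibration an entropy between that of a harmonic oscillator and that of a free rotor, closer to the rotor the softer the vibration, while zero-point energy and enthalpy stay harmonic. With that treatment the saddle point carries a 39.5 kcal/mol barrier at ωB97M-V/def2-TZVP//B3LYP-D3(BJ)/def2-SVP in the gas phase, in free energy (low modes after Grimme, 1 atm), above the separated molecules.

The standard state is the last switch, and it brings a 36.9 kcal/mol barrier at ωB97M-V/def2-TZVP//B3LYP-D3(BJ)/def2-SVP in the gas phase, in free energy (harmonic, 1 M), above the separated molecules. The low-mode version of that is a 37.6 kcal/mol barrier at ωB97M-V/def2-TZVP//B3LYP-D3(BJ)/def2-SVP in the gas phase, in free energy (low modes after Grimme, 1 M), above the separated molecules.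

Next, the geometries stay put and the level changes. Level after level on the same structures (the saddle point and the minima on both sides, from B3LYP-D3(BJ)/def2-SVP), the barrier in electronic energy above the separated molecules in the gas phase reads 19.0 kcal/mol at B3LYP-D3(BJ)/def2-SVP, 29.6 kcal/mol at B3LYP/6-31G(d), 26.7 kcal/mol at ωB97X-D/def2-TZVP and 24.6 kcal/mol at ωB97M-V/def2-TZVP. Taking the levels one at a time, set against B3LYP-D3(BJ)/def2-SVP, B3LYP/6-31G(d)//B3LYP-D3(BJ)/def2-SVP raises the barrier, counted from the separated molecules, by 10.6 kcal/mol; both barriers are in electronic energy in the gas phase. In the same way, set against B3LYP-D3(BJ)/def2-SVP, ωB97X-D/def2-TZVP//B3LYP-D3(BJ)/def2-SVP raises the barrier, counted from the separated molecules, by 7.7 kcal/mol; both barriers are in electronic energy in the gas phase.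

Where does the step lead, past the saddle point? The step shows a -40.2 kcal/mol reaction energy at ωB97M-V/def2-TZVP//B3LYP-D3(BJ)/def2-SVP in the gas phase, in electronic energy, between the minima at the two ends of the path. The path also carries a -36.1 kcal/mol reaction energy at B3LYP-D3(BJ)/def2-SVP in the gas phase, in electronic energy, between the minima at the two ends of the path.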